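The groups on and next to the reacting atoms can be read off the structures: `COC(=O)[C@H]1[C@H]([N+](=O)[O-])[C@@H:2]2[N:3]=[N:1][C@@:6]1(C)[N:4]=[N:9]2>>COC(=O)[C@H]1[C@H]([N+](=O)[O-])[CH:2]=[N:3][N:1]=[C:6]1C.[N:9]#[N:4]`. The step drawn here, read from left to right, is a retro-Diels-Alder loss of dinitrogen from the bicyclic adduct of an azine and an alkene.

What sits at the reacting carbons? C6 carries a methyl group and no hydrogen, and its carbon neighbour in the ring bears the ester group. C2 carries a hydrogen, and its carbon neighbour in the ring bears the nitro group. These two substituted carbons are bonded to each other.

What sits at the reacting nitrogens? N1, N3, N4 and N9 carry no substituent; each is bonded to one carbon and one nitrogen.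

What is the molecule on the left? It is a bicycle with C2 and C6 as its bridgeheads, linked by three bridges of two atoms each. One bridge is the double-bonded pair N1 and N3, another is the double-bonded pair N4 and N9, and the third is the pair of substituted carbons.

What stands on the right? There are two molecules. One is dinitrogen, made of N4 and N9. The other is a six-membered ring of C2, N3, N1, C6 and the two substituted carbons.

Which bonds are gone? C6-N4 breaks, and N9-C2 breaks.

Which bonds are new? No two atoms become bonded that were apart on the left. C6-N1 rises to a double bond, and C2-N3 rises to a double bond, while N3-N1 drops to a single bond. The double bond between N4 and N9 on the left stands as a triple bond on the right.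

All energies are electronic energies in the gas phase; both levels are run on one set of geometries, from B3LYP-D3(BJ)/def2-SVP; by reaction energy is meant the difference between the separate, relaxed molecules of the two sides.

For this step the calculation gives a reaction energy of -41.7 kcal/mol at M06-2X/def2-TZVP and of -39.0 kcal/mol at ωB97M-V/def2-TZVP: the reaction energy shifts by +2.7 kcal/mol.

Within the class, over 538 counted steps, the shift has a median of +2.1 kcal/mol, eight of ten from +1.8 kcal/mol to +2.5 kcal/mol; this step is among those counted and lies over that span.

With a further step of this class in hand, its reaction energy at M06-2X/def2-TZVP plus 2.1 kcal/mol stands for the one at ωB97M-V/def2-TZVP, allowing 0.4 kcal/mol, that span's farthest reach from its median; it is the shift's spread that the margin measures: how near either level comes to the true value is another matter.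

For this step the rule yields -41.7 kcal/mol plus 2.1 kcal/mol, that is -39.6 kcal/mol, against -39.0 kcal/mol at ωB97M-V/def2-TZVP, a gap of 0.6 kcal/mol, outside the margin.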